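Which bonds have to be made and broken in `O=[C:1]([CH:9]=[N+:4]=[N-:5])[CH2:6]Cc1ccoc1>>[N:5]#[N:4].O=[C:1]=[CH:9][CH2:6]Cc1ccoc1`?

The step drawn here, read from left to right, is a Wolff rearrangement.

Take them one at a time. C6-C9 forms. C6-C1 breaks. C9-N4 breaks. Two further bonds change in order: C1-C9 rises to a double bond, and N4-N5 rises to a triple bond.

Now look at what sits at each reacting atom in the reactant, `[N-:5]=[N+:4]=[CH:9][C:1](=O)[CH2:6]Cc1ccoc1`. C1 is a carbonyl carbon: it bears the oxygen by a double bond and has single bonds to C9 and C6. C9 bears one hydrogen, a single bond to C1 and a double bond to N4. N4 carries a formal positive charge, and the terminal N5, double-bonded to it, carries a formal negative charge, so the group on C1 is a diazo group and the molecule is a diazo ketone. C6 is a methylene carbon with two hydrogens, and its remaining bond runs to a further methylene carbon, which has no label. That unlabelled carbon is joined to a furan ring. The furan ring has five members, four carbons and one oxygen, and the chain sits on a ring carbon with no bond to the ring oxygen. The unlabelled methylene and the furan ring take no part in the bond changes.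

Two molecules stand on the right. N4 and N5 stand alone as dinitrogen, `N#N`, with both formal charges gone. The other product, `O=[C:1]=[CH:9][CH2:6]Cc1ccoc1`, is a ketene: C1 now bears the oxygen and C9 alone, and C9 bears its hydrogen and the new bond to C6.

In this class one molecule passes through the saddle point; level, geometries and harmonic frequencies: B3LYP-D3(BJ)/def2-SVP, gas phase; both barriers count from the reactant at its lowest located minimum. Zero-point energy is what a molecule's vibrations keep at absolute zero; a barrier takes in its change from starting point to saddle point. 43.4 kcal/mol in electronic energy, 39.8 kcal/mol with zero-point energy: a correction of -3.6 kcal/mol. 104 reactions counted for the class: a median correction of -3.6 kcal/mol, four in five between -3.9 kcal/mol and -3.3 kcal/mol. What to try on a further reaction of the class: take off 3.6 kcal/mol, allow a margin of 0.3 kcal/mol; at least four cases in five stayed inside that. For this reaction the median correction gives 39.8 kcal/mol, the computed barrier 39.8 kcal/mol: a gap of 0.0 kcal/mol, inside the margin.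

How often such an estimate holds was counted on some computed cases of the class; for further cases it may hold less often.

With the geometries unchanged, a better level, ωB97M-V/def2-TZVP, gives this step an electronic barrier of 33.0 kcal/mol.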